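Both reactions use the same nitrile, `N#CC1OCCO1`: a cyano group on the ring carbon that sits between the two oxygens of a five-membered ring. Both also bring an azide to that nitrile, and both make the same kind of product, drawn here for the isopropyl member: `CC(C)[N:9]=[N+:3]=[N-:1].C1COC([C:7]#[N:4])O1>>CC(C)[n:9]1[n:3][n:1][n:4][c:7]1C1OCCO1`. Read the labels along the azide chain: N9 carries the group, N3 stands in the middle and N1 is the free end. In the nitrile, C7 is the cyano carbon and N4 the cyano nitrogen. Two bonds form, N9-C7 and N1-N4, and they close a new five-membered ring of four nitrogens and one carbon. The old ring stays attached to C7.

The one thing that differs is the group on N9. In one member it is isopropyl, a saturated carbon bearing two methyl groups. In the other it is 4-chlorophenyl, `[N-:1]=[N+:3]=[N:9]c1ccc(Cl)cc1`, a benzene ring bound to N9 with chlorine on the opposite ring carbon. The group stands directly on a reacting atom: N9 gains a bond in this step. N1, at the other end of the chain, is two bonds away from N9.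

That leaves some plain questions for anyone planning this ring closure. What does swapping the group do to the height of the barrier? What does the transition state look like around N9-C7, the bond on the changed atom, and around N1-N4? Where does each reaction end up?

Energies need a common footing: unless something else is named, an energy here is an electronic energy at ωB97M-V/def2-TZVP on geometries from B3LYP-D3(BJ)/def2-SVP in the gas phase and a barrier is counted from the separated molecules. With the azide changed, from the isopropyl member to the 4-chlorophenyl member the barrier in electronic energy above the separated molecules at ωB97M-V/def2-TZVP//B3LYP-D3(BJ)/def2-SVP in the gas phase goes up by 1.6 kcal/mol, from 20.9 kcal/mol to 22.5 kcal/mol.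

Now the transition states, where bond orders are Wiberg bond orders in the IAO basis, at B3LYP-D3(BJ)/def2-SVP. The bond to ask about at once is N9-C7, and then its partner N1-N4. The two members are about the same in the mean share of their change in bond order that the two forming bonds have made, the share of its change in bond order that N9-C7 has made and the share of its change in bond order that N1-N4 has made, all at the transition state. How do the two new bonds stand against each other within one member? N9-C7 and N1-N4 are about equally far along at the transition state of the 4-chlorophenyl member. And where on the path do these structures stand? The transition state is early in both members. How evenly do the two bonds change? The synchronicity at the transition state of the isopropyl member, 0.84, is smaller than that at the transition state of the 4-chlorophenyl member, 0.93.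

Both paths end at the closed ring, and the energy of that end point is the next thing to read. The reaction energy in electronic energy between the separate, relaxed molecules of the two sides at ωB97M-V/def2-TZVP//B3LYP-D3(BJ)/def2-SVP in the gas phase for the isopropyl member, -38.3 kcal/mol, is lower than that for the 4-chlorophenyl member, -33.6 kcal/mol.

The barrier can also be read with the method that made the geometries, and there the barrier in electronic energy above the separated molecules at B3LYP-D3(BJ)/def2-SVP in the gas phase for the 4-chlorophenyl member, 16.8 kcal/mol, is higher than that for the isopropyl member, 14.9 kcal/mol.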